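`FC(F)(F)c1ccc([N:5]=[N+:6]=[N-:3])cc1.NC(=O)[CH:4]=[CH2:7]`

The ring of five atoms in which the bonds change at the saddle point runs N5, N6, N3, C7, C4 and back to N5, and the reaction as drawn shows where each of these atoms comes from: `FC(F)(F)c1ccc([N:5]=[N+:6]=[N-:3])cc1.NC(=O)[CH:4]=[CH2:7]>>NC(=O)[C@H:4]1[N:5](c2ccc(C(F)(F)F)cc2)[N:6]=[N:3][CH2:7]1`. Three of the five belong to the azide `[N-:3]=[N+:6]=[N:5]c1ccc(C(F)(F)F)cc1`. N5 carries the benzene ring, N6 is the central nitrogen with a formal positive charge, and N3 is the terminal nitrogen with a formal negative charge. On the benzene ring, the trifluoromethyl group stands para to N5. The other two atoms are the alkene carbons of acrylamide `[CH2:7]=[CH:4]C(N)=O`: C4 carries the amide group and one hydrogen, and C7 is the methylene end.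

Which end of the azide meets which end of the alkene? As drawn, N5 meets C4 and N3 meets C7. N5-C4 forms and N3-C7 forms, and these are the two new bonds of the step. N6 gains no new bond and stays between N5 and N3. C4-C7 drops to a single bond, and N5-N6 drops to a single bond. N3-N6 is drawn as a double bond on both sides of the arrow.

The product `NC(=O)[C@@H:4]1[CH2:7][N:3]=[N:6][N:5]1c1ccc(C(F)(F)F)cc1` has a ring of three nitrogens in a row, closed by two carbons. N5 has three single bonds, to the benzene ring, to N6 and to C4. N3 has its double bond to N6 and a single bond to C7, and C7 is a ring methylene between N3 and C4. The formal charges of the azide are gone. C4 bears hydrogen, the amide group, N5 and C7, and it is drawn as a stereocentre. The amide group and the trifluoromethyl group stand outside the ring.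

How high is the barrier to this ring closure?

Energies are electronic, at B3LYP-D3(BJ)/def2-SVP; the barrier is counted from the complex of the two partners; each number in a solvent rests on single points at the gas-phase geometries and is set against the gas phase; 0.5 kcal/mol or less counts as about the same. For this step the calculation gives a barrier of 20.6 kcal/mol in the gas phase. For acetonitrile, the conductor-like model lowers the barrier by 1.4 kcal/mol; SMD lowers it by 2.4 kcal/mol. For toluene, the conductor-like model lowers the barrier by 0.7 kcal/mol; SMD lowers it by 1.9 kcal/mol. Of the two solvents in the conductor-like model, acetonitrile gives the lower barrier, by 0.7 kcal/mol. Charges are IAO charges. The labelled atoms are the azide nitrogens N5, N6 and N3 and the alkene carbons C4 and C7: N5-C4 and N3-C7 form, and bond order goes down in N5-N6, N3-N6 and C4-C7. The labelled atoms bear 0.25 e less charge, whatever its sign, at the transition state than at the reactant end of the path. Of every 100 steps computed alike whose labelled atoms bear over 0.10 e less charge, signs aside, at the transition state, acetonitrile in the conductor-like model lowers the barrier in 31, leaves it about the same in 37 and raises it in 32: this step is one of the 31 with the lower barrier; in SMD acetonitrile lowers this step's barrier.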